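`C[CH2:3][CH:6](C)[N:8]=[CH2:4]`

Question: which bonds have to be made and broken at C3, C4 and C6 in `C[CH2:3][CH:6](C)[N:8]=[CH2:4]>>C[CH:6]=[N+:8]=[CH-:4].C[CH3:3]`, and how far does the barrier of this step depend on the kind of calculation?

A class means here the same pattern of bonds that form, break or change their order, between the same elements; its members are steps of two public data sets, computed anew.

C3-H4 has to form, while C4-H4 and C6-C3 have to break. One molecule stands on the left of the arrow, the imine `[CH2:4]=[N:8][CH:6](C)[CH2:3]C`. Its nitrogen, N8, carries a double bond to the terminal carbon C4 and a single bond to C6. C4 bears two hydrogens, one of which is H4, and has no other carbon neighbour. C6 is a secondary carbon: it bears one hydrogen, a methyl group, N8 and C3. C3 is a methylene carbon that links C6 to a second methyl group, and the substituent on nitrogen is therefore a sec-butyl group. In the reactant, C3 and C4 are connected through C6 and N8, and H4 is bonded to C4 alone.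

Two molecules stand on the right. One is ethane, `C[CH3:3]`, in which C3 bears three hydrogens, the former H4 among them, alongside its methyl group. The other is `[CH-:4]=[N+:8]=[CH:6]C`. In it, C6-N8 rises to a double bond, and N8 now carries two double bonds and a formal positive charge. C4 bears a single hydrogen and a formal negative charge, and C6 bears one hydrogen and the methyl group. This second product is neutral as a whole.

Counted from the minimum at the reactant end of the path: electronic energies, gas phase, geometries from B3LYP-D3(BJ)/def2-SVP throughout.

This step's barrier reads 78.7 kcal/mol at B3LYP/def2-SVP and 78.9 kcal/mol at B3LYP-D3(BJ)/def2-SVP, a move by +0.2 kcal/mol.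

Of its class 48 steps are computed alike: for them that move has a median of -0.2 kcal/mol, and eight of ten lie between -0.7 kcal/mol and +0.2 kcal/mol: this step lies at the upper edge of that span.

A small median move, -0.2 kcal/mol: what counts on a next step of this class computed alike is the allowance, 0.5 kcal/mol around the barrier at B3LYP/def2-SVP with the median added: it held in eight of ten or more of these steps.

For this step too the sum came within the allowance: 78.5 kcal/mol, 0.4 kcal/mol from its barrier at B3LYP-D3(BJ)/def2-SVP; without the median added the miss is 0.2 kcal/mol; this step is itself among the 48 steps counted.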